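Which bonds have to be made and broken when this molecule closes up: `CC[C:2]#[N+:4][N-:1]/[C:8](OC)=[N:3]/C>>CC[c:2]1[n:4][n:1][c:8](OC)[n:3]1C`?

The step drawn here, read from left to right, is a ring closure of an N-imidoyl nitrile imine to a 4H-1,2,4-triazole.

One bond has to be made, C2-N3, and none has to be broken. Read the reactant as an open chain of five atoms: C2, N4, N1, C8, N3. C2 carries an ethyl group and is triply bonded to N4, which bears the formal positive charge. N1 bears the formal negative charge and is singly bonded to both N4 and C8. C8 carries a methoxy group and is doubly bonded to N3, and N3 carries a methyl group. C2 and N3 are the two ends of this chain, and they are the atoms that join. C2-N4 drops to a double bond, N1-C8 rises to a double bond, and C8-N3 drops to a single bond. The product holds a neutral five-membered ring. The new C2-N3 bond closes it, so C2 now bears the ethyl group, N4 and N3, and N3 bears three carbons: C2, C8 and its methyl carbon.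

In the steps of this class one molecule passes through the saddle point; either barrier is a height above the reactant at its lowest located minimum; energies, harmonic frequencies and geometries are from B3LYP-D3(BJ)/def2-SVP, gas phase.

A barrier with zero-point energy is the electronic barrier plus the change in the energy that vibrations retain at absolute zero.

With zero-point energy the barrier of this step reads 4.9 kcal/mol, in electronic energy 5.3 kcal/mol: they differ by the correction, -0.4 kcal/mol.

The corrections of 65 counted steps of the class have a median of -0.5 kcal/mol; four fifths lie from -0.6 kcal/mol to -0.4 kcal/mol; the step told here lies at the upper end of that range.

For a further step of the class: its electronic barrier less 0.5 kcal/mol, margin 0.1 kcal/mol: enough in at least four of five counted steps.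

On this step the rule predicts 4.8 kcal/mol, the calculation finds 4.9 kcal/mol, 0.1 kcal/mol away, inside the margin.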